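Let me read the drawing before anything else. The first reaction is `C[C:8]1=[CH:3]C[CH:2]=[CH:7]1.CC(=O)OC[CH:1]=[O:6]>>CC(=O)OC[C@@H:1]1[C@H:2]2C[C@H:3]([C:8](C)=[CH:7]2)[O:6]1`. I take the ring partner alone: `C[C:8]1=[CH:3]C[CH:2]=[CH:7]1`. It is a five-membered ring with a methyl group on C8. C8 is double-bonded to C3, C7 is double-bonded to C2, and a single bond joins C7 to C8. A ring methylene links C2 and C3. The other partner is `CC(=O)OC[CH:1]=[O:6]`. Its aldehyde carbon is C1 and its oxygen is O6. C1 carries a methylene, and that methylene bears the ester oxygen.

I commit to the bond changes now. Two bonds form: C2-C1 and C3-O6. C1-O6 drops to a single bond. C2-C7 and C8-C3 each drop to a single bond. C7-C8 rises to a double bond. The product is `CC(=O)OC[C@H]1O[C@@H]2C[C@H]1C=C2C`.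

Now the one change. The second reaction keeps the same ring partner and takes `CCC[CH:1]=[O:6]` as the aldehyde. Here C1 carries a propyl group. So the varied group sits directly on C1, an atom that gains a bond. Both groups start with a methylene at C1. The ester oxygen stands one carbon away from C1, and the propyl chain has a carbon in that place.

What should that do? The forecaster reasoned that the ester oxygen would pull electron density out of the carbonyl. It reasoned that the empty orbital of the carbonyl would then lie lower in energy. The forecaster expected the carbon-oxygen double bond to be a more willing acceptor toward an electron-rich diene. The forecaster expected a propyl chain to release electron density weakly and raise that orbital. The forecaster expected the acetoxymethyl member to have the lower barrier and guessed at the size of the gap.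

Unless something else is named, barriers are counted from the separated molecules and given in electronic energy, in the gas phase, at ωB97M-V/def2-TZVP//B3LYP-D3(BJ)/def2-SVP. The blind forecast that the acetoxymethyl member would have the lower barrier holds: the barrier in electronic energy above the separated molecules at ωB97M-V/def2-TZVP//B3LYP-D3(BJ)/def2-SVP in the gas phase for the propyl member, 22.1 kcal/mol, is higher than that for the acetoxymethyl member, 18.2 kcal/mol. On the size, the blind forecast of 2.5 kcal/mol for the gap by which the acetoxymethyl member would lie below the other, both barriers taken in electronic energy above the separated molecules at ωB97M-V/def2-TZVP//B3LYP-D3(BJ)/def2-SVP in the gas phase, came out 1.4 kcal/mol too small, which counts as a hit.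

The change at C1 does this to the barrier: the barrier in electronic energy above the separated molecules at ωB97M-V/def2-TZVP//B3LYP-D3(BJ)/def2-SVP in the gas phase of the propyl member lies 3.9 kcal/mol above that of the acetoxymethyl member.

I move to the saddle points. Bond orders are Wiberg bond orders in the IAO basis and charges are IAO charges, at B3LYP-D3(BJ)/def2-SVP. The group stands on C1. The next bond to ask about is C2-C1, then C3-O6. I find 1.97 Å for C2-C1 and 2.11 Å for C3-O6 at the transition state of the acetoxymethyl member. Next I find 1.97 Å for C2-C1 and 2.08 Å for C3-O6 at the transition state of the propyl member.

I set the atoms of the two members side by side. The two members are about the same in the C2-C1 distance, the charge on C2, the charge on C3, the charge on C1 and the charge on O6, all at the transition state.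

For the balance of the two forming bonds, C2-C1 is further along than C3-O6 at the transition state of the acetoxymethyl member.

Where on the path do these points stand? The transition state is central in both members.

Where does the step end? The reaction energy in electronic energy between the separate, relaxed molecules of the two sides at ωB97M-V/def2-TZVP//B3LYP-D3(BJ)/def2-SVP in the gas phase for the propyl member, -11.6 kcal/mol, is higher than that for the acetoxymethyl member, -14.8 kcal/mol.

How far does the gap hang on the level? The barrier in electronic energy above the separated molecules at B3LYP-D3(BJ)/def2-SVP in the gas phase for the acetoxymethyl member, 13.5 kcal/mol, is lower than that for the propyl member, 18.1 kcal/mol.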